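Which bonds have to be made and broken in `O=[c:9]1[o:6][c:8](-c2ccccc2)[n:1][n:3]1C(F)F>>O=[C:9]=[O:6].FC(F)[N-:3][N+:1]#[C:8]c1ccccc1`? The step drawn here, read from left to right, is a loss of carbon dioxide from a 1,3,4-oxadiazol-2(3H)-one to a nitrile imine. Two bonds break, C8-O6 and N3-C9. The other two changes, at C9-O6 and C8-N1, concern atoms that are already bonded in the reactant, so every bond in the products joins a pair of atoms already joined.

What is the reactant? It is a five-membered ring of O6, C8, N1, N3 and C9. Go round it: O6 is bonded to C9 and to C8, C8 to N1, N1 to N3, and N3 back to C9. What sits on those atoms? C9 carries a carbonyl oxygen outside the ring, an atom without a label. C8 carries the phenyl group, and N3 carries the difluoromethyl group. N1 and O6 bear nothing beyond their two ring neighbours. Write the ring with localised bonds and you have a double bond at C8-N1 and single bonds at C8-O6, C9-O6 and N3-C9. No atom has a formal charge.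

What do the two breaks do? They open the ring at two places, so two molecules result. In the first, O6 has C9 as its one neighbour, and C9-O6 rises to a double bond. C9 now bears two double bonds, one to O6 and one to the carbonyl oxygen. The second molecule is an open chain, in which C8 keeps its phenyl group and C8-N1 is drawn as a triple bond. N1 now bears a formal positive charge and N3 a formal negative charge.

Counted from the reactant at its lowest located minimum; in this class one molecule passes through the saddle point; all at B3LYP-D3(BJ)/def2-SVP, geometries and harmonic frequencies too, as an ideal gas at 298.15 K and 1 atm. From electronic to Gibbs free energy a barrier adds three changes: zero-point energy, thermal enthalpy, and entropy times minus the temperature. A correction of -4.2 kcal/mol leads from 49.8 kcal/mol in electronic energy to 45.6 kcal/mol in free energy. One molecule keeps its translation and nearly all its rotation: the entropy term alone comes to -1.9 kcal/mol. In the 83 reactions counted for this class the median correction is -5.0 kcal/mol, four in five from -5.7 kcal/mol to -4.2 kcal/mol; here it lies at the upper end of that range. What to try on a further reaction of the class: take off 5.0 kcal/mol, allow a margin of 0.8 kcal/mol; at least four cases in five stayed inside that. Here: 49.8 kcal/mol less 5.0 kcal/mol leaves 44.8 kcal/mol, against 45.6 kcal/mol computed: 0.8 kcal/mol apart, inside the margin.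

How often such an estimate holds was counted on some computed cases of the class; for further cases it may hold less often.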